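`C/[N+:2]([CH2-:9])=[CH:4]/C#N.C/[CH:8]=[CH:6]/C=O>>C[N:2]1[CH2:9][C@@H:8](C)[C@H:6](C=O)[C@@H:4]1C#N`

`C/[N+:2]([CH2-:9])=[CH:4]/C#N.CS(=O)(=O)/[CH:6]=[CH:8]/C>>CS(=O)(=O)[C@H:6]1[C@@H:4](C#N)[N:2](C)[CH2:9][C@@H:8]1C`

Each of the two reactions drawn here, read from left to right, is a 1,3-dipolar cycloaddition of an azomethine ylide to an alkene.

Same in both: the azomethine ylide, which is untouched by the swap. Its three reacting atoms are C9, N2 and C4. C9 is a methylene end with the formal negative charge, N2 carries a methyl group and the formal positive charge, and C4 carries one hydrogen and a cyano group and is double-bonded to N2. The alkene's frame is also shared: C6 and C8 are joined by the double bond, C8 carries a methyl group, and C6 carries one hydrogen and the group that varies.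

Bonds, for both: two form, C4-C6 and C9-C8. No bond breaks outright as drawn; C6-C8 drops to a single bond, and the ylide's carbon-nitrogen double bond becomes single as well.

The one change: the formyl member has a formyl group on C6, and the methylsulfonyl member has a methylsulfonyl group there, attached through sulfur. Either way the group sits directly on a reacting atom, the alkene carbon that takes the new bond to C4.

Each product is a five-membered ring of four carbons and one nitrogen. Going round it: N2, C9, C8, C6, C4, with methyl groups on N2 and C8, the varied group on C6 and the cyano group on C4.

A gap is called only where it is larger than 1.0 kcal/mol; the barriers are given in electronic energy, in the gas phase; the geometries come from B3LYP-D3(BJ)/def2-SVP for both levels; both members' barriers are counted from the separated molecules. Each member's transition state is the exo one; the endo paths are not compared here.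

At M06-2X/def2-TZVP, the formyl member has a barrier of 3.4 kcal/mol and the methylsulfonyl member one of 4.7 kcal/mol; the gap is 1.3 kcal/mol, and the lower barrier is the formyl member's.

At ωB97M-V/def2-TZVP the barrier is 3.6 kcal/mol for the formyl member and 4.7 kcal/mol for the methylsulfonyl member, a gap of 1.1 kcal/mol with the formyl member as the lower.

With the change of level the formyl member's barrier moves by +0.2 kcal/mol and the methylsulfonyl member's by 0.0 kcal/mol; the gap, the methylsulfonyl member's barrier less the formyl member's, goes from +1.3 kcal/mol to +1.1 kcal/mol: a move of 0.2 kcal/mol.

With 93 pairs of 110 reactions of this class counted, by size, the median move is 0.2 kcal/mol for a barrier and 0.2 kcal/mol for a gap, and eight gaps of ten move by 0.4 kcal/mol or less; the order that is called at M06-2X/def2-TZVP, in 60 pairs, stands at ωB97M-V/def2-TZVP in 56, is turned round in none and is too close to call in 4; the count takes in this pair too.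

Turning to a further pair of the class, take the gap at M06-2X/def2-TZVP as the estimate of the gap at ωB97M-V/def2-TZVP, usually to within 0.4 kcal/mol; a single barrier moves no further here than a gap: 0.2 kcal/mol in the median against 0.2 kcal/mol; what is counted is what the change of level does to a pair's gap, not the error of either level.

This pair's gap moves by 0.2 kcal/mol, within the allowance of 0.4 kcal/mol; the pair's order holds: the formyl member has the lower barrier at M06-2X/def2-TZVP and at ωB97M-V/def2-TZVP.

How often such an estimate holds was counted on some computed cases of the class; for further cases it may hold less often.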